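Student: When somebody quotes "the barrier" of this step, which number do they mean?

Tutor: Begin with the ring of atoms in which the bonds change; it has five atoms, and the reaction as drawn shows them: `c1ccc([N-:4][N+:1]#[CH:5])cc1.c1coc([CH:8]=[O:9])n1>>c1ccc([N:4]2[N:1]=[CH:5][O:9][C@@H:8]2c2ncco2)cc1`. Going round the ring, we meet C5, N1, N4, C8 and O9. N4 carries the phenyl ring, C8 is the carbonyl carbon, and O9 is its oxygen. The new bonds are C5-O9 and N4-C8, N1-C5 drops from a triple to a double bond, and O9-C8 drops to a single bond. As drawn, from left to right, this step is a 1,3-dipolar cycloaddition of a nitrile imine to a carbonyl group.

Now we can put the open questions. How high does the saddle point stand? In which kind of energy? Counted from where?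

Let us fix our terms: what follows is electronic energy at ωB97M-V/def2-TZVP on geometries from B3LYP-D3(BJ)/def2-SVP in the gas phase wherever nothing else is named, with each barrier counted from the separated molecules. On that footing the calculation gives a barrier in electronic energy above the separated molecules at ωB97M-V/def2-TZVP//B3LYP-D3(BJ)/def2-SVP in the gas phase that comes to 3.0 kcal/mol.

Now we go through the kinds of energy, one at a time. The next kind brings a barrier in electronic energy with zero-point energy above the separated molecules at ωB97M-V/def2-TZVP//B3LYP-D3(BJ)/def2-SVP in the gas phase that comes to 4.0 kcal/mol.

The enthalpy of activation is the heat content of the transition state minus that of the starting molecules, at constant pressure and a given temperature. This step has a barrier in enthalpy above the separated molecules at ωB97M-V/def2-TZVP//B3LYP-D3(BJ)/def2-SVP in the gas phase that comes to 3.6 kcal/mol.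

Free energy comes next, and here the step has a barrier in free energy (harmonic, 1 atm) above the separated molecules at ωB97M-V/def2-TZVP//B3LYP-D3(BJ)/def2-SVP in the gas phase that comes to 16.5 kcal/mol. The treatment of the low modes is a further choice, and with it we reach a barrier in free energy (low modes after Grimme, 1 atm) above the separated molecules at ωB97M-V/def2-TZVP//B3LYP-D3(BJ)/def2-SVP in the gas phase that comes to 17.8 kcal/mol.

The standard state is the remaining setting. Its two entries are a barrier in free energy (harmonic, 1 M) above the separated molecules at ωB97M-V/def2-TZVP//B3LYP-D3(BJ)/def2-SVP in the gas phase that comes to 14.6 kcal/mol and a barrier in free energy (low modes after Grimme, 1 M) above the separated molecules at ωB97M-V/def2-TZVP//B3LYP-D3(BJ)/def2-SVP in the gas phase that comes to 15.9 kcal/mol.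

So far every count began at the separated molecules. Where else can a count begin? The two partners also form a complex. From there the step has a barrier in electronic energy above the complex of the two partners at ωB97M-V/def2-TZVP//B3LYP-D3(BJ)/def2-SVP in the gas phase that comes to 10.1 kcal/mol. The same starting point carries a barrier in free energy (low modes after Grimme, 1 atm) above the complex of the two partners at ωB97M-V/def2-TZVP//B3LYP-D3(BJ)/def2-SVP in the gas phase that comes to 11.7 kcal/mol. Setting the two zeros side by side, counted from the complex of the two partners the barrier in electronic energy at B3LYP-D3(BJ)/def2-SVP in the gas phase is 8.7 kcal/mol higher than counted from the separated molecules. The depth of the complex is no sharp number here: in a double-zeta basis close partners borrow each other's basis functions, and that lowers both the complex and the transition state by a few kcal/mol against the separated molecules.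

Last, where does the step lead? The path shows a reaction energy in electronic energy between the minima at the two ends of the path at B3LYP-D3(BJ)/def2-SVP in the gas phase that comes to -41.4 kcal/mol. The path also shows a reaction energy in electronic energy between the minima at the two ends of the path at ωB97M-V/def2-TZVP//B3LYP-D3(BJ)/def2-SVP in the gas phase that comes to -49.4 kcal/mol.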